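`[H]/N=C(/O)[CH2:1][CH:2](C=O)[NH2:4]`

Three bonds carry this reaction: C2-C1 breaks, C2-H2 breaks, and C1-H2 forms. That can be read straight from the labelled equation, `[H]/N=C(/O)[CH2:1][CH:2](C=O)[NH2:4]>>O=C[C-:2]=[NH2+:4].[H]/N=C(/O)[CH3:1]`. In the reactant `[H]/N=C(/O)[CH2:1][CH:2](C=O)[NH2:4]`, C2 holds four different neighbours: the methylene carbon C1, the hydrogen H2, the amino nitrogen N4 and the formyl carbon. In the products, C1 has left with the former H2 as part of `[H]/N=C(/O)[CH3:1]`, and what remains of C2 is drawn with a negative formal charge beside a positively charged N4 in `O=C[C-:2]=[NH2+:4]`. The three reacting atoms C1, C2 and H2 close a ring of three atoms at the transition state, so the hydrogen passes from one carbon to its direct neighbour while the two carbons separate.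

A drawing says what changes; it says nothing of when or at what cost. So what has to be known? Do the carbons part and the hydrogen shift in one motion, or one after the other? Where on the path does the transition state lie? How high is it?

Two conventions are needed before any number means anything. On bonding, by bond order is meant the Wiberg bond order in the IAO basis. On energy, energies are given in electronic energy at B3LYP-D3(BJ)/def2-SVP in the gas phase, unless something else is named, and a barrier is counted from the minimum at the reactant end of the path.

Start near the reactant end and look at the triangle: how long is each of its sides, and which carbon holds H2? The calculation gives a clear position: 25% into the stretch of the path in which the bonds change, the electronic energy at B3LYP-D3(BJ)/def2-SVP in the gas phase stands at 39.3 kcal/mol above the minimum at the reactant end of the path; C1-H2 is 2.22 Å long (bond order 0.01), C2-H2 is 1.08 Å long (0.92), C2-C1 is 2.21 Å long (0.59).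

That is one point only, and the question of sequence needs the whole path. As for the carbon skeleton against the arriving hydrogen, along the path C2-C1 changes before C1-H2. Set against the departing hydrogen, along the path C2-C1 changes before C2-H2. Does the path pause anywhere between these events? According to the calculation, the path has a single stage.

Next, the summit. On its location, the transition state lies at 52% of the stretch of the path in which the bonds change. Its height is the number a sceptic wants to see from two methods. On the path itself the calculation gives a barrier of 61.5 kcal/mol in electronic energy above the minimum at the reactant end of the path at B3LYP-D3(BJ)/def2-SVP in the gas phase. A single-point energy on the same geometries gives a barrier of 70.1 kcal/mol in electronic energy above the minimum at the reactant end of the path at ωB97M-V/def2-TZVP//B3LYP-D3(BJ)/def2-SVP in the gas phase.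

What remains is the far side of the summit. Look again at the same triangle and ask which carbon now owns H2, and what is left between the two carbons: 74% into the stretch of the path in which the bonds change, the electronic energy at B3LYP-D3(BJ)/def2-SVP in the gas phase stands at 53.8 kcal/mol above the minimum at the reactant end of the path; C1-H2 is 1.14 Å long (bond order 0.78), C2-H2 is 1.64 Å long (0.15), C2-C1 is 2.55 Å long (0.10).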